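Start at the reactant end of the path and take nothing on trust, least of all the drawing. The reaction as drawn is `CCCC[N+:1]([B-:6](F)(F)[CH2:8][CH:3]=[CH2:7])=[CH2:4]>>CCCC[N:1]([B:6](F)F)[CH2:4][CH2:7][CH:3]=[CH2:8]`. The step drawn here, read from left to right, is a transfer of the allyl group from boron to the imine carbon within the adduct of an allylborane with an imine, over a ring of six, giving an aminoborane.

Read the left side atom by atom. N1 carries a butyl chain, is joined to B6, stands double-bonded to the methylene carbon C4 and bears the positive formal charge. B6 carries two fluorines and the negative formal charge. It also holds the allyl group through C8; C8 is joined to C3, and C3 is double-bonded to the terminal carbon C7. Now the right side. C7-C4 is a new bond, and C8-B6 breaks. C3-C8 rises to a double bond, and C7-C3 and N1-C4 each drop to a single bond. Both formal charges are gone, and B6, with its two fluorines, stands on N1 as a neutral boron. Count the atoms from B6 through N1, C4, C7, C3 and C8 and back to B6: six.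

The height and the place of the barrier lie outside the drawing; for those the calculation has to be asked. Two terms need fixing first. Unless something else is named, barriers are counted from the minimum at the reactant end of the path and given in electronic energy, in the gas phase, at B3LYP-D3(BJ)/def2-SVP. Also, by bond order is meant the Wiberg bond order in the IAO basis.

Take C7 and C4, the pair that must bond, and C8-B6, the bond that must go. What do they measure near the reactant end? 2% of the way along the stretch of the path in which the bonds change, the electronic energy at B3LYP-D3(BJ)/def2-SVP in the gas phase lies 1.2 kcal/mol above the minimum at the reactant end of the path; C7-C4 measures 2.67 Å (bond order 0.10), C8-B6 measures 1.67 Å (0.80).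

Now the top of the climb. Where on the path does the transition state lie? The transition state comes at 40% of the stretch of the path in which the bonds change. The ring of six reacting atoms there is a chair: they lie roughly as in the chair form of cyclohexane. How high does that saddle point stand? The calculation gives a barrier of 5.8 kcal/mol in electronic energy above the minimum at the reactant end of the path at B3LYP-D3(BJ)/def2-SVP in the gas phase. A second calculation gives a barrier of 8.9 kcal/mol in electronic energy above the minimum at the reactant end of the path at ωB97M-V/def2-TZVP//B3LYP-D3(BJ)/def2-SVP in the gas phase.

A height alone says nothing of the atoms, so back to the same two bonds. What do C7-C4 and C8-B6 measure at the saddle point? 40% of the way along the stretch of the path in which the bonds change, the electronic energy at B3LYP-D3(BJ)/def2-SVP in the gas phase lies 5.8 kcal/mol above the minimum at the reactant end of the path; C7-C4 measures 2.08 Å (bond order 0.45), C8-B6 measures 1.82 Å (0.58). Is that transition state early or late, judged by bond order? At the transition state the two forming and breaking bonds stand, on average, at 37% of their change in bond order; under 40% counts as early and over 60% as late, so it is early; the per cent of the stretch measures something else, the place on the way. The path has a single stage.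

One more check on the far side of the barrier, with C7 and C8, the two ends of the allyl group, in view. What do C7-C4 and C8-B6 measure near the close of the stretch? 98% of the way along the stretch of the path in which the bonds change, the electronic energy at B3LYP-D3(BJ)/def2-SVP in the gas phase lies 17.1 kcal/mol below the minimum at the reactant end of the path; C7-C4 measures 1.56 Å (bond order 0.96), C8-B6 measures 2.52 Å (0.08). The point at 98% of that stretch is not the path's end: its energy stands 5.3 kcal/mol above the minimum at the product end of the path. The calculation finds a -22.4 kcal/mol reaction energy in electronic energy between the minima at the two ends of the path at B3LYP-D3(BJ)/def2-SVP in the gas phase.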